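`F[C:2]1=[CH:6][CH2:3]C[CH2:4]1`

H3-H4 has to form, and H3-C3 and C4-H4 have to break. In the ring, C3-C6 rises to a double bond, C2-C4 rises to a double bond and C6-C2 drops to a single bond. The starting structure is `F[C:2]1=[CH:6][CH2:3]C[CH2:4]1`: fluorine stands on C2, C2 is double-bonded to C6, and the two hydrogens that leave are H3 on C3 and H4 on C4. The path from C3 to C4 runs one way through a ring carbon with no label and the other way through C6 and C2. The products are `FC1=CCC=C1` and `[H][H]`. The ring of `FC1=CCCC1` has five atoms, and so does the ring of `FC1=CCC=C1`.

The step drawn here, read from left to right, is a loss of dihydrogen from a five-membered ring (a 1,4-elimination across the ring).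

What I want pinned down is what "the barrier" of this one saddle point actually means. How high is it in bare electronic energy? Where does it go once zero-point energy, enthalpy and free energy come in? Does the handling of low modes or the standard state move it? And what do other levels give on the very same geometries?

A convention to keep straight before any number: what follows is electronic energy at ωB97M-V/def2-TZVP on geometries from B3LYP-D3(BJ)/def2-SVP in the gas phase wherever nothing else is named, with each barrier counted from the reactant at its lowest located minimum. On that footing the step has a barrier in electronic energy above the reactant at its lowest located minimum at ωB97M-V/def2-TZVP//B3LYP-D3(BJ)/def2-SVP in the gas phase that comes to 66.0 kcal/mol.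

Now the kinds of energy, one rung at a time. Zero-point energy is the energy that a molecule's vibrations keep even at absolute zero. With that term included, the step has a barrier in electronic energy with zero-point energy above the reactant at its lowest located minimum at ωB97M-V/def2-TZVP//B3LYP-D3(BJ)/def2-SVP in the gas phase that comes to 60.9 kcal/mol. Enthalpy is the next rung, where the step has a barrier in enthalpy above the reactant at its lowest located minimum at ωB97M-V/def2-TZVP//B3LYP-D3(BJ)/def2-SVP in the gas phase that comes to 60.5 kcal/mol. Then comes free energy in its harmonic form, and the step has a barrier in free energy (harmonic, 1 atm) above the reactant at its lowest located minimum at ωB97M-V/def2-TZVP//B3LYP-D3(BJ)/def2-SVP in the gas phase that comes to 61.4 kcal/mol.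

What about the low modes? With those handled separately, the step has a barrier in free energy (low modes after Grimme, 1 atm) above the reactant at its lowest located minimum at ωB97M-V/def2-TZVP//B3LYP-D3(BJ)/def2-SVP in the gas phase that comes to 61.4 kcal/mol. The final rung is the standard state, taken first for the harmonic form, where the step has a barrier in free energy (harmonic, 1 M) above the reactant at its lowest located minimum at ωB97M-V/def2-TZVP//B3LYP-D3(BJ)/def2-SVP in the gas phase that comes to 61.4 kcal/mol. With both changes in place, the step has a barrier in free energy (low modes after Grimme, 1 M) above the reactant at its lowest located minimum at ωB97M-V/def2-TZVP//B3LYP-D3(BJ)/def2-SVP in the gas phase that comes to 61.4 kcal/mol.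

Back to electronic energy, for the question of level. How do the four levels stand side by side? On the geometries optimised at B3LYP-D3(BJ)/def2-SVP, the saddle point's and those of the minima on both sides, the barrier in electronic energy above the reactant at its lowest located minimum in the gas phase comes to 62.2 kcal/mol at B3LYP-D3(BJ)/def2-SVP, 67.0 kcal/mol at M06-2X/def2-TZVP, 62.6 kcal/mol at PBE0-D3(BJ)/def2-SVP and 66.0 kcal/mol at ωB97M-V/def2-TZVP. Now each against the level that produced the geometries. Going from B3LYP-D3(BJ)/def2-SVP to M06-2X/def2-TZVP//B3LYP-D3(BJ)/def2-SVP, in electronic energy in the gas phase, raises the barrier, counted from the reactant at its lowest located minimum, by 4.9 kcal/mol. The remaining comparison is this one: going from B3LYP-D3(BJ)/def2-SVP to PBE0-D3(BJ)/def2-SVP//B3LYP-D3(BJ)/def2-SVP, in electronic energy in the gas phase, moves the barrier, counted from the reactant at its lowest located minimum, by 0.4 kcal/mol, which counts as about the same.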